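`CC(C)[C:10]([CH-:1][N+:8]#[C:6]C)=[C:3](C)[CH3:2]`

When H2 passes from C2 to C6, where on the way does the transition state stand, and how high does it lie?

The reaction as drawn is `CC(C)[C:10]([CH-:1][N+:8]#[C:6]C)=[C:3](C)[CH3:2]>>CC(C)/[C:10](=[CH:1]/[N:8]=[CH:6]/C)[C:3](C)=[CH2:2]`. As drawn, from left to right, this step is a [1,6] shift of hydrogen from a methyl group, cis to the dipole on the far carbon of the vinyl group, to the nitrile carbon of a C-vinyl nitrile ylide, giving a 2-azatriene.

The left-hand structure carries a positive charge on N8 and a negative charge on C1. N8 is triply bonded to C6, and C6 carries a methyl group. C1 holds one hydrogen and is joined to C10. C10 bears an isopropyl group and a double bond to C3. C3 holds a methyl group and also C2, the methyl group that contains H2. On the right-hand side, C6 holds the former H2 and is doubly bonded to N8, while C2 has become a methylene end.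

One bond forms, H2-C6, and one breaks, H2-C2. The skeleton changes in the same step: C2-C3 rises to a double bond, C10-C1 rises to a double bond, and C3-C10 drops to a single bond.

How long are the two bonds to H2 at the transition state? The optimised structure has lengths of 1.45 Å for H2-C6 and 1.30 Å for H2-C2 at the transition state, set beside H2-C2 at 1.11 Å at the reactant end of the path and H2-C6 at 1.11 Å at the product end of the path.

How far has each bond come? Here the charges are IAO charges and the bond orders are of Wiberg's kind, in the IAO basis, at B3LYP-D3(BJ)/def2-SVP. In the calculation, H2-C6 has made 41% of its change in bond order at the transition state, and H2-C2 has made 42% of its change in bond order. Which of the two stands further along? At the transition state, H2-C2 and H2-C6 are about equally far along.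

The skeleton shows a bond order of 1.25 for C2-C3 at the transition state, a bond order of 1.29 for C10-C1 and a bond order of 1.49 for C3-C10.

What charge does H2 carry on its way? The calculation finds 0.13 e on H2 at the reactant end of the path and 0.12 e on H2 at the transition state.

Where between the two ends does the transition state lie? The saddle point is central, and the path has a single stage.

How high is the climb? For the energies, what follows is free energy (harmonic, 1 M) at PBE0-D3(BJ)/def2-SVP on geometries from B3LYP-D3(BJ)/def2-SVP in the gas phase, with each barrier counted from the minimum at the reactant end of the path, wherever nothing else is named. The climb is a barrier that comes to 7.9 kcal/mol above the minimum at the reactant end of the path, in free energy (harmonic, 1 M) at PBE0-D3(BJ)/def2-SVP//B3LYP-D3(BJ)/def2-SVP in the gas phase.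

Where does the step end? The step closes with a reaction energy that comes to -18.7 kcal/mol between the minima at the two ends of the path, in free energy (harmonic, 1 M) at PBE0-D3(BJ)/def2-SVP//B3LYP-D3(BJ)/def2-SVP in the gas phase.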